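Let us put the step on the board: `CC[CH2:4][N:8]1[CH2:2][CH2:7]1>>CC[CH2:4][CH2:2][N:8]=[CH2:7]`. The forecaster thought of a concerted rearrangement of a small nitrogen ring. We read the drawing alongside that thought. Three atoms make the ring, N8, C2 and C7, and C4 is the carbon of the propyl chain bonded to N8. On the right, C4 is bonded to C2, and N8 carries a double bond to C7. So C4-N8 breaks, C4-C2 forms, C2-C7 breaks and N8-C7 rises to a double bond.

The forecaster pictured the propyl group walking from nitrogen onto a ring carbon during the unzipping of the ring. It reasoned that C4 would have to bridge N8 and C2 in a single cyclic transition state. Such a bridge should cost energy, with two partial bonds on the migrating carbon and an awkward pyramidal arrangement of its substituents. The forecaster expected no neighbouring lone pair or pi system to help that carbon. Opening the ring and making the carbon-nitrogen double bond should pull the barrier down somewhat. The forecaster judged that the weakening of two bonds at once would still dominate the barrier.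

The forecaster expected C2-C7 to stretch with the opening of the ring, and it expected C4-N8 to stretch to a similar extent with the bridging of C4. A downhill step should move the saddle point toward the reactant. The extensive reorganization of bonds should hold it back, and the forecaster concluded that the transition state would be central.

Now let us see what the calculation makes of the same structures. The level is ωB97M-V/def2-TZVP//B3LYP-D3(BJ)/def2-SVP in the gas phase and the energies are given in electronic energy, unless something else is named; a barrier is counted from the minimum at the reactant end of the path. Between the two ends of the path we find a -12.9 kcal/mol reaction energy in electronic energy between the minima at the two ends of the path at ωB97M-V/def2-TZVP//B3LYP-D3(BJ)/def2-SVP in the gas phase. How high is the climb? The calculation gives a barrier of 91.6 kcal/mol in electronic energy above the minimum at the reactant end of the path at ωB97M-V/def2-TZVP//B3LYP-D3(BJ)/def2-SVP in the gas phase. The blind forecast of 62.0 kcal/mol for the barrier in electronic energy above the minimum at the reactant end of the path at ωB97M-V/def2-TZVP//B3LYP-D3(BJ)/def2-SVP in the gas phase was 29.6 kcal/mol too low.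

We turn to the geometry, beginning with the ring bond that opens: the optimised structures have a C2-C7 distance of 1.49 Å at the reactant end of the path and a C2-C7 distance of 1.50 Å at the transition state. The forecast of 2.05 Å for C2-C7 was 0.55 Å too long. The bond to the migrating carbon comes next, with a C4-N8 distance of 1.45 Å at the reactant end of the path and a C4-N8 distance of 1.95 Å at the transition state. The forecast of 2.00 Å for C4-N8 was 0.05 Å too long, which counts as a hit. For the bond being made, the path has a C4-C2 distance of 1.87 Å and a C4-C2 distance of 1.53 Å at the product end of the path.

How far have the bonds come? The bond orders are of Wiberg's kind, in the IAO basis and the charges are IAO charges, at B3LYP-D3(BJ)/def2-SVP. The migrating carbon holds a C4-C2 bond order of 0.52 at the transition state and a C4-N8 bond order of 0.40. On the other side of the board we write a C2-C7 bond order of 0.91 and an N8-C7 bond order of 1.13. Nitrogen carries -0.27 e on N8 at the reactant end of the path and -0.43 e on N8 at the transition state, and the migrating carbon has -0.12 e on C4 at the reactant end of the path and -0.10 e on C4 at the transition state. C4-N8 has made 61% of its change in bond order, and C4-C2 has made 52% of its change in bond order. C2-C7 has made 9% of its change in bond order. In sequence, along the path C4-N8 changes before C2-C7, and along the path C2-C7 lags behind C4-C2. On average the three forming and breaking bonds stand at 41% of their change in bond order at the transition state, and the calculation adds a synchronicity of 0.61 at the transition state. The blind forecast that the transition state would be central holds: this is a central transition state.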